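The forecaster could see the drawn structures and the bonds that change, and it could see none of the calculated numbers. The step as drawn is `c1ccccc1[C@H](c1c(c(cc(CO)o1)=O)O)[N:1](C(C)C)CCC[CH2:4][Br:5]>>C1C[N+:1](C(C)C)([CH2:4]C1)[C@@H](c1c(O)c(cc(CO)o1)=O)c1ccccc1.[Br-:5]`. C4 is the terminal carbon of a chain on N1 and carries Br5. N1 also bears an isopropyl group and a carbon that carries a phenyl group and a pyranone ring. N1-C4 forms and C4-Br5 breaks. The drawn product holds a five-membered ring and a separate bromide ion. In kind, the step is a cyclisation in which an amine expels bromide from its own chain.

The forecaster pictured the nitrogen attacking C4 from behind the carbon-bromine bond. It reasoned that in the gas phase little beyond the attraction within the ion pair would stabilise the separating charges. The forecaster concluded that the transition state should come late, with considerable charge developed. It judged that forming a five-membered ring would cost little entropy. An unhindered primary carbon and a good leaving group should lower the barrier as well. The forecaster thought that the groups on the nitrogen would raise the barrier on quaternisation, and that the electron-poor ring would slightly weaken the nucleophile. It concluded that these opposing effects would balance in a single estimate. The forecaster expected the carbon-bromine bond to be strongly stretched because the bromide would be carrying considerable charge. It reasoned that the forming bond to nitrogen should be fairly advanced, though clearly longer than a finished ammonium bond.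

A neural network potential named OrbMol v2 gave both energies and geometries. Gas-phase free energy (298 K and 1 atm, Grimme's treatment of low modes) is meant, measured from the reactant-side minimum.

The ring closure faces a 23.7 kcal/mol barrier. The blind forecast of 25.0 kcal/mol for the barrier lay 1.3 kcal/mol too high. Next comes a 4.0 kcal/mol reaction energy, between the two end minima, where the products remain together as an ion pair. A single starting conformer underlies the barrier.

Now the geometry. The Wiberg bond orders were computed with GFN2-xTB. The calculation finds a bond order of 0.29 for N1-C4 in the transition state and a bond order of 0.57 for C4-Br5. These bond orders put the transition state earlier than the late one the forecaster expected. Two reference lengths frame the distances at the saddle point: the optimised structures have C4-Br5 at 1.96 Å in the path's first minimum and N1-C4 at 1.53 Å at the end of the path. The computed geometry of the saddle point has N1-C4 measuring 2.13 Å at the saddle point. The forecast of 2.05 Å for N1-C4 ended up 0.08 Å too short. On the side of the leaving bromide stands C4-Br5 at 2.48 Å at the saddle. The guess of 2.60 Å for C4-Br5 ended up 0.12 Å too long. The potential stands in for ωB97M-V in def2-TZVPD. The uphill reaction energy belongs to the gas phase. A polar solvent stabilises the ammonium and bromide ions, and there such a ring closure runs downhill.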